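The reactant `C=[C:9](/[CH:1]=[CH:2]\O)[CH:7](N)[NH2:5]` carries its reacting atoms in one chain. C9 bears a terminal methylene group through a double bond and is joined on one side to C1 and on the other to C7. C1 is doubly bonded to C2, and C2 bears a hydroxyl group. C7 carries two amino groups, one of which is N5 with the hydrogen H5. The labelled step is `C=[C:9](/[CH:1]=[CH:2]\O)[CH:7](N)[NH2:5]>>[H]/[N:5]=[CH:7]\N.C=[C:9]=[CH:1][CH2:2]O`. As drawn, C2-H5 forms, while N5-H5 breaks and C7-C9 breaks. C7-N5 rises to a double bond, C9-C1 rises to a double bond, and C2-C1 drops to a single bond. The products are the amidine `[H]/[N:5]=[CH:7]\N` and the allenic alcohol `C=[C:9]=[CH:1][CH2:2]O`. The reacting atoms H5, N5, C7, C9, C1 and C2 form a ring of six atoms at the transition state.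

From the structures alone, the forecaster reasoned that all bond changes pass through one cyclic transition state, so that the path should run in a single stage. The forecaster mistakenly thought the hydroxyl group would make C2 ready to take up a proton-like hydrogen (an enol's hydroxyl group makes the far carbon, here C1, the nucleophilic one), and it reasoned that the hydrogen on N5 is polar. The release of H5 from N5 was therefore expected to develop ahead of its attachment to C2. The forecaster judged the overall change to be close to thermoneutral, so the transition state should lie near the middle of the path. For the barrier, the forecaster argued that cleaving a carbon-carbon bond to make an allene should be costly, but it thought that the hydroxyl group on C2 would reduce the cost.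

Two conventions are needed for following the path. On energies, energies are given in electronic energy at B3LYP-D3(BJ)/def2-SVP in the gas phase, unless something else is named, and a barrier is counted from the minimum at the reactant end of the path. On the electronic structure, bond orders are Wiberg bond orders in the IAO basis and charges are IAO charges.

The place to look near the reactant end is the carbon-carbon bond between C7 and C9, alongside the two contacts of H5: at 26% of the stretch of the path in which the bonds change the electronic energy at B3LYP-D3(BJ)/def2-SVP in the gas phase is 32.8 kcal/mol above the minimum at the reactant end of the path, with C2-H5 at 2.11 Å (bond order 0.03), N5-H5 at 1.02 Å (0.88), C7-C9 at 2.06 Å (0.65). What remains to be asked is where H5 stands, and what is left between the two fragments, at the product end of the stretch. There, at 99% of that stretch the energy is 31.9 kcal/mol, with C2-H5 at 1.10 Å (bond order 0.85), N5-H5 at 1.88 Å (0.06), C7-C9 at 2.75 Å (0.02). At this level, the product end of the stretch lies further uphill than the forecaster's guess of a nearly thermoneutral change.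

Between these two points lies the saddle point. In the calculation, the transition state lies at 69% of the stretch of the path in which the bonds change. The top of the profile corresponds to a barrier of 54.1 kcal/mol in electronic energy above the minimum at the reactant end of the path at B3LYP-D3(BJ)/def2-SVP in the gas phase. A single-point evaluation on the same geometries gives a barrier of 62.9 kcal/mol in electronic energy above the minimum at the reactant end of the path at ωB97M-V/def2-TZVP//B3LYP-D3(BJ)/def2-SVP in the gas phase. Regarding the height, the blind forecast of 38.0 kcal/mol for the barrier in electronic energy above the minimum at the reactant end of the path at B3LYP-D3(BJ)/def2-SVP in the gas phase came out 16.1 kcal/mol too low.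

Do the bonds change together or one after the other? For the cleavage and the new bond to hydrogen, along the path C2-H5 lags behind C7-C9. The bond from nitrogen to H5 can be set against the same cleavage: along the path N5-H5 lags behind C7-C9. Turning to the two bonds of the migrating hydrogen itself: the blind forecast that N5-H5 would change before C2-H5 along the path stays open: the calculation does not settle it. The forecast that the path would run in one stage holds: the path has a single stage. As to the location of the saddle point, the forecast that the transition state would be central holds: judged by how far the bond changes have come, the transition state is central.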